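The tert-butyl member is drawn as `CC(C)(C)[N:7]=[N+:2]=[N-:4].C[C:1]1=[CH:8]C1>>CC(C)(C)[N:7]1[N:2]=[N:4][C@:1]2(C)C[C@H:8]12`, and the ethyl member as `CC[N:7]=[N+:2]=[N-:4].C[C:1]1=[CH:8]C1>>CC[N:7]1[N:2]=[N:4][C@:1]2(C)C[C@H:8]12`. The pair shown is made of two reactions of a single class: each time, from left to right as drawn, a 1,3-dipolar cycloaddition of an azide to an alkene.

Both members have the same alkene on the left-hand side, a three-membered carbon ring with a methyl group on C1 and a hydrogen on C8; C8-C1 is its double bond. Beside it stands an organic azide, a chain of three nitrogens, N7, N2 and N4, with a plus charge drawn on N2 and a minus charge on N4. The right-hand side of each member holds one molecule. It has two bonds that the left-hand side lacks: N7-C8 forms and N4-C1 forms. These close a five-membered ring of N7, N2, N4, C1 and C8, which shares C8-C1 with the three-membered ring. C8-C1 drops to a single bond, and N7-N2 drops to a single bond. The drawn charges are gone, and no bond is drawn as broken. The one changed group is the substituent on N7: a tert-butyl group in the tert-butyl member, an ethyl group in the ethyl member. On each side it is bonded directly to N7, an atom whose bonds change: the end nitrogen of the azide on the left, a ring nitrogen on the right.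

The four numbers rest on the structures optimised in the gas phase; either member's reaction energy is a difference between the separate, relaxed molecules of the two sides: right-hand side less left-hand side; the four reaction energies are electronic energies, computed at B3LYP-D3(BJ)/def2-SVP; lower means more negative or less positive, and a lower member is named only where the two differ by more than 1.0 kcal/mol. For the reaction energy in the gas phase the calculation returns -50.6 kcal/mol for the tert-butyl member and -52.6 kcal/mol for the ethyl member; the difference comes to 2.0 kcal/mol, and the lower value belongs to the ethyl member. The reaction energies in a conductor-like polarizable continuum model of acetonitrile are -52.3 kcal/mol (the tert-butyl member) and -54.6 kcal/mol (the ethyl member): the ethyl member is lower in reaction energy by 2.3 kcal/mol. Subtracting the tert-butyl member's reaction energy from the ethyl member's gives the energy of a formal exchange: the ethyl member's reaction forwards, the tert-butyl member's backwards. The tert-butyl member's reaction energy shifts by -1.7 kcal/mol between the gas phase and the conductor-like model of acetonitrile; the ethyl member's shifts by -2.0 kcal/mol; the difference reads -2.0 kcal/mol in the gas phase and -2.3 kcal/mol in the conductor-like model of acetonitrile and so changes by 0.3 kcal/mol. From 758 reactions of this class 837 pairs were formed and counted: a pair's difference changes by a median of 0.5 kcal/mol, against 1.0 kcal/mol for a reaction energy alone, both as sizes; in eight pairs out of ten the change is 1.3 kcal/mol or less; a lower member can be named in the gas phase in 574 pairs: in the conductor-like model of acetonitrile the same member is lower in 505, the other in 8, and the call is too close in 61; the pairs counted for the class include this pair. If a further pair from the class is to be judged, take the difference as it stands in the gas phase and use that value in the conductor-like model of acetonitrile: eight pairs out of ten stay within 1.3 kcal/mol; of the 574 ranked pairs the ranking survives in 505; one reaction energy alone shifts by 1.0 kcal/mol in the median, at least double the 0.5 kcal/mol of a difference; what is measured is the change of medium, not the error of the continuum model. Carried over unchanged, this pair's difference would be off by 0.3 kcal/mol, within the 1.3 kcal/mol allowed; the ranking is the same both times: the ethyl member lies lower in the gas phase and in the conductor-like model of acetonitrile.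

How often such an estimate holds was counted on some computed cases of the class; for further cases it may hold less often.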